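`Fc1cccc([N:2]=[N+:1]=[N-:4])c1.C[CH:6]=[CH2:5]`

I need two new bonds, N2-C6 and N4-C5, in this step: `Fc1cccc([N:2]=[N+:1]=[N-:4])c1.C[CH:6]=[CH2:5]>>C[C@@H:6]1[N:2](c2cccc(F)c2)[N:1]=[N:4][CH2:5]1`. The step drawn here, read from left to right, is a 1,3-dipolar cycloaddition of an azide to an alkene.

I read the left side. The azide is a chain of three nitrogens. N2 carries the benzene ring, and that ring has a fluorine at the meta position. N1 is the middle nitrogen, with a positive formal charge. N4 is the terminal nitrogen, with a negative formal charge. The other reactant is propene. C6 carries the methyl group and C5 is the methylene end.

Now the right side. N2 is joined to C6 and N4 is joined to C5, so a ring closes. The ring holds five atoms: N2, N1, N4, C5 and C6. The formal charges are gone. N2 still carries the benzene ring, and C6 still carries the methyl group. C6 is now a stereocentre, with a hydrogen, the methyl group, N2 and C5 around it. C6-C5 drops to a single bond. N2-N1 drops to a single bond as well. That is my inventory from the drawing.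

Energies and bond orders come next, and I fix the terms. Unless the sentence names something else, read every energy as electronic energy at B3LYP-D3(BJ)/def2-SVP in the gas phase and every barrier as measured from the complex of the two partners. Bond orders are Wiberg bond orders in the IAO basis and charges are IAO charges.

I watch N2-C6 and N4-C5 along the path. Once 4% of the stretch of the path in which the bonds change lies behind, the electronic energy at B3LYP-D3(BJ)/def2-SVP in the gas phase has come to 9.9 kcal/mol above the complex of the two partners; N2-C6 measures 2.55 Å (bond order 0.06), N4-C5 measures 2.58 Å (0.06). Where does the transition state lie? The transition state is reached at 43% of the stretch of the path in which the bonds change. How high does it stand? The calculation gives a barrier of 18.1 kcal/mol above the complex of the two partners, in electronic energy at B3LYP-D3(BJ)/def2-SVP in the gas phase. Beside that stands a barrier of 23.2 kcal/mol above the complex of the two partners, in electronic energy at ωB97M-V/def2-TZVP//B3LYP-D3(BJ)/def2-SVP in the gas phase. How far have the two forming bonds come at that point? At the transition state the two forming bonds stand, on average, at 35% of their change in bond order; under 40% counts as early and over 60% as late, so it is early; the per cent of the stretch measures something else, the place on the way. Along the path the bonds change in one stage.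

Now I return to N2-C6 and N4-C5. Once 75% of the stretch of the path in which the bonds change lies behind, the electronic energy at B3LYP-D3(BJ)/def2-SVP in the gas phase has come to 5.7 kcal/mol above the complex of the two partners; N2-C6 measures 1.92 Å (bond order 0.64), N4-C5 measures 1.71 Å (0.82). At 75% of that stretch the path is not yet at its end: the energy there lies 29.0 kcal/mol above the minimum at the product end of the path. The calculation finds a -23.3 kcal/mol reaction energy between the minima at the two ends of the path, in electronic energy at B3LYP-D3(BJ)/def2-SVP in the gas phase.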